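`CC[S@@:9](=O)[O:5][CH2:3][C:1]#[C:7]c1cccc([N+](=O)[O-])c1`

The ring in which the bonds change has five atoms, S9, O5, C3, C1 and C7, and the step is drawn as `CC[S@@:9](=O)[O:5][CH2:3][C:1]#[C:7]c1cccc([N+](=O)[O-])c1>>CC[S:9](=O)(=[O:5])[C:7](c1cccc([N+](=O)[O-])c1)=[C:1]=[CH2:3]`. I read the left side along the chain. S9 carries an ethyl group, one doubly bonded oxygen and O5. O5 is tied to the methylene carbon C3, C3 to C1, and C1 to C7 by a triple bond. C7 holds the aromatic ring, which has a nitro group in the meta position. On the right side the new bond C7-S9 forms and C3-O5 breaks. O5-S9 rises to a double bond, C1-C3 rises to a double bond, and the triple bond C7-C1 becomes a double bond. S9 is drawn as a stereocentre on the left and carries no such mark on the right.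

The step drawn here, read from left to right, is a [2,3] rearrangement of a propargyl sulfinate to an allenyl sulfone.

How high is the climb to the saddle point? Does that figure hold still when the method changes, and when a solvent surrounds the molecule? Where does the step end? One saddle point can carry several barrier figures, all correct, and I need to know which one I am reading.

Here the level is ωB97M-V/def2-TZVP//B3LYP-D3(BJ)/def2-SVP in the gas phase, energies are told in electronic energy and a barrier is measured from the minimum at the reactant end of the path, save where something else is named. On that footing the calculation puts the step at a 25.2 kcal/mol barrier in electronic energy above the minimum at the reactant end of the path at ωB97M-V/def2-TZVP//B3LYP-D3(BJ)/def2-SVP in the gas phase.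

Now I keep the structures and change only the method. With the saddle point and the minima on both sides kept as optimised at B3LYP-D3(BJ)/def2-SVP, the barrier in electronic energy above the minimum at the reactant end of the path in the gas phase comes to 30.7 kcal/mol at B3LYP-D3(BJ)/def2-SVP, 25.2 kcal/mol at B3LYP-D3(BJ)/def2-TZVP, 31.3 kcal/mol at ωB97X-D/6-311+G(d,p), 31.2 kcal/mol at ωB97X-D/def2-SVP and 25.2 kcal/mol at ωB97M-V/def2-TZVP. Each of these can be set against the method that made the geometries. The first comparison keeps the functional: from B3LYP-D3(BJ)/def2-SVP to B3LYP-D3(BJ)/def2-TZVP//B3LYP-D3(BJ)/def2-SVP the barrier, counted from the minimum at the reactant end of the path, falls by 5.5 kcal/mol; both barriers are in electronic energy in the gas phase. The second changes the functional: from B3LYP-D3(BJ)/def2-SVP to ωB97X-D/def2-SVP//B3LYP-D3(BJ)/def2-SVP the barrier, counted from the minimum at the reactant end of the path, moves by 0.5 kcal/mol: the two values count as about the same; both barriers are in electronic energy in the gas phase. The third is this: from B3LYP-D3(BJ)/def2-SVP to ωB97X-D/6-311+G(d,p)//B3LYP-D3(BJ)/def2-SVP the barrier, counted from the minimum at the reactant end of the path, moves by 0.6 kcal/mol: the two values count as about the same; both barriers are in electronic energy in the gas phase.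

I run reactions in solvent. The surroundings come next, with two solvents, each in two continuum models. For the first solvent, at B3LYP-D3(BJ)/def2-SVP, in electronic energy, a conductor-like polarizable continuum model of toluene in place of the gas phase moves the barrier, counted from the minimum at the reactant end of the path, by 0.8 kcal/mol: the two values count as about the same. In the other model of it, at B3LYP-D3(BJ)/def2-SVP, in electronic energy, the SMD (solvation model based on density) continuum model of toluene in place of the gas phase moves the barrier, counted from the minimum at the reactant end of the path, by 0.1 kcal/mol: the two values count as about the same. Turning to the second solvent, at B3LYP-D3(BJ)/def2-SVP, in electronic energy, a conductor-like polarizable continuum model of acetonitrile in place of the gas phase lowers the barrier, counted from the minimum at the reactant end of the path, by 1.4 kcal/mol. In the other model of that solvent, at B3LYP-D3(BJ)/def2-SVP, in electronic energy, the SMD (solvation model based on density) continuum model of acetonitrile in place of the gas phase lowers the barrier, counted from the minimum at the reactant end of the path, by 1.7 kcal/mol.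

The path ends at `[CH2:3]=[C:1]=[C:7](c1cccc([N+](=O)[O-])c1)[S:9](=O)(=[O:5])CC`, where C7, C1 and C3 form a chain of two double bonds and S9 holds two doubly bonded oxygens.

The step shows a reaction energy of 0.7 kcal/mol in electronic energy between the minima at the two ends of the path at B3LYP-D3(BJ)/def2-SVP in the gas phase.

It also shows a reaction energy of -10.8 kcal/mol in electronic energy between the minima at the two ends of the path at ωB97M-V/def2-TZVP//B3LYP-D3(BJ)/def2-SVP in the gas phase.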